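Here is today's step on the board: `[Cl-:8].CC(C)[CH2:2][N+:5](C)(C)C>>CC(C)[CH2:2][Cl:8].C[N:5](C)C`. The forecaster thought that N5 would leave C2 as a neutral amine, and that this should make a good leaving group. It reasoned that the carbon-nitrogen bond would still be short and strong. The forecaster expected the isopropyl group beside C2 to add somewhat to the barrier. Chloride was thought to be a moderate nucleophile. From these points the forecaster guessed a figure for the barrier.

Now the geometry: what would you draw for the transition state? The forecaster expected C2-N5 to stretch and the new bond to Cl8 to be still long there. It reasoned that a step on a cation with a neutral leaving group should be roughly symmetric. The forecaster concluded that the transition state should be central.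

Now let us turn to the calculation. The step drawn here, read from left to right, is a bimolecular nucleophilic substitution at an onium salt by an anion. Who plays which part? Partner A is `[Cl-:8]`, which bears Cl8, and partner B is `CC(C)[CH2:2][N+:5](C)(C)C`, which bears C2 and N5. Go back to the drawing for a moment. C2 is a methylene carbon between the isopropyl group and N5, and N5 carries three methyl groups and the formal positive charge. Two things must happen: Cl8-C2 forms and C2-N5 breaks.

Does anything lie between the two ends of the path? The path runs in one stage, and the saddle point has a single imaginary frequency of 392i cm-1. What moves in that mode? Cl8-C2 makes up 50% of the stretching of the two forming and breaking bonds in the imaginary mode, and C2-N5 makes up 50% of the stretching of the two forming and breaking bonds in the imaginary mode. How straight is the line through C2? The optimised structure has an angle Cl8-C2-N5 of 156° at the transition state.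

Take the bond that forms. The calculation places Cl8-C2 at 2.34 Å at the transition state. The forecast of 2.50 Å for Cl8-C2 was 0.16 Å too long. You can set that beside Cl8-C2 at 1.85 Å at the product end of the path. Now take the bond that breaks, which starts from C2-N5 at 1.52 Å at the reactant end of the path and reaches C2-N5 at 2.34 Å at the transition state. The forecast of 2.10 Å for C2-N5 was 0.24 Å too short.

Next come bond orders and charges, and here charges are IAO charges and bond orders are Wiberg bond orders in the IAO basis, at B3LYP-D3(BJ)/ma-def2-SVP (with p functions on hydrogen). Then how far has each bond travelled? The forming bond shows a Cl8-C2 bond order of 0.48 at the transition state, and Cl8-C2 stands at 51% of its change in bond order. The breaking bond shows a C2-N5 bond order of 0.27, and C2-N5 stands at 71% of its change in bond order. The two forming and breaking bonds have made 61% of their change in bond order on average. The blind forecast that the transition state would be central does not hold: the saddle point is late.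

Where does the charge go? The chlorine goes from a charge of -0.95 e on Cl8 at the reactant end of the path to a charge of -0.62 e on Cl8 at the transition state. The nitrogen goes from a charge of 0.08 e on N5 at the reactant end of the path to a charge of -0.16 e on N5 at the transition state. Counted by partner, partner A has given up 0.38 e of charge at the transition state, and partner B has taken up 0.38 e of charge at the transition state. Which pair of orbitals lies closer? The gap from the HOMO of partner A to the LUMO of partner B at B3LYP-D3(BJ)/ma-def2-SVP (with p functions on hydrogen), 6.7 eV, is smaller than the gap from the HOMO of partner B to the LUMO of partner A at B3LYP-D3(BJ)/ma-def2-SVP (with p functions on hydrogen), 10.5 eV.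

Now for the energies. The setting, unless another is named: electronic energy, M06-2X/def2-TZVP//B3LYP-D3(BJ)/ma-def2-SVP (with p functions on hydrogen), a conductor-like polarizable continuum model of acetonitrile, with a barrier measured from the separated molecules; the geometries were optimised in that medium too. Start from the two ends of the step, with a reaction energy of 18.6 kcal/mol in electronic energy between the separate, relaxed molecules of the two sides at M06-2X/def2-TZVP//B3LYP-D3(BJ)/ma-def2-SVP (with p functions on hydrogen) in a conductor-like polarizable continuum model of acetonitrile. How is the climb shared between the partners? The electronic distortion energy of partner B at B3LYP-D3(BJ)/ma-def2-SVP (with p functions on hydrogen) in a conductor-like polarizable continuum model of acetonitrile, 47.6 kcal/mol, is larger than that of partner A, 0.0 kcal/mol. The 0.0 kcal/mol of electronic energy to distort partner A, the 47.6 kcal/mol of electronic energy to distort partner B and the electronic interaction energy of -15.4 kcal/mol between them add up to the barrier of 32.2 kcal/mol in electronic energy above the separated molecules at B3LYP-D3(BJ)/ma-def2-SVP (with p functions on hydrogen) in a conductor-like polarizable continuum model of acetonitrile. What, then, is the height of the barrier in the setting you met at the start of this section? The computed answer is a barrier that comes to 34.4 kcal/mol in electronic energy above the separated molecules at M06-2X/def2-TZVP//B3LYP-D3(BJ)/ma-def2-SVP (with p functions on hydrogen) in a conductor-like polarizable continuum model of acetonitrile. The blind forecast of 25.0 kcal/mol for the barrier in electronic energy above the separated molecules at M06-2X/def2-TZVP//B3LYP-D3(BJ)/ma-def2-SVP (with p functions on hydrogen) in a conductor-like polarizable continuum model of acetonitrile was 9.4 kcal/mol too low.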